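The question is which bonds change, and between which named atoms, in the step `N#CC[C@H:9]1[CH:2]=[CH:5][CH:7]=[CH:1]1>>N#CC[C:9]1=[CH:2][CH:5]=[CH:7][CH2:1]1`, and what barrier the step has.

C9 carries H9 and a side chain, a methylene group that bears the cyano group. Its ring neighbours C2 and C1 each carry one hydrogen atom and no substituent, and the same is true of C5 and C7.

As drawn, from left to right, this step is a [1,5]-sigmatropic hydrogen shift.

The reactant `N#CC[CH:9]1[CH:2]=[CH:5][CH:7]=[CH:1]1` is a substituted cyclopentadiene: a ring of five carbon atoms, C9, C2, C5, C7 and C1 in that sequence, closed by the link between C1 and C9. Its two double bonds, C2-C5 and C7-C1, are joined by the single bond C5-C7. C9 is the one saturated ring carbon, with four single bonds. Read from C9 in either direction, the ring has the same sequence of bonds.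

The reacting hydrogen is H9. The H9-C9 bond breaks and the H9-C1 bond forms, and the two carbons that exchange H9 are ring neighbours. The ring bonds answer to this exchange: C9-C2 rises to a double bond, C5-C7 rises to a double bond, C2-C5 drops to a single bond and C7-C1 drops to a single bond. No carbon-carbon bond forms or breaks, so the ring stays a ring of five carbon atoms. The side chain stays on C9, and none of its bonds changes.

The product `N#CC[C:9]1=[CH:2][CH:5]=[CH:7][CH2:1]1` is a cyclopentadiene with new double bonds at C9-C2 and C5-C7. C9 now bears the side chain on a ring double bond and has no hydrogen, and C1 is the saturated ring carbon, with the former H9 beside its own hydrogen.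

Both barriers count from the reactant at its lowest located minimum, at B3LYP-D3(BJ)/def2-SVP, with geometries and harmonic frequencies of that level, as an ideal gas at 298.15 K and 1 atm; in this class one molecule passes through the saddle point. The Gibbs free energy of activation is the electronic barrier plus the changes in zero-point energy and thermal enthalpy, plus the entropy term, which is minus the temperature times the change in entropy. The barrier goes from 26.0 kcal/mol in electronic energy to 23.6 kcal/mol in free energy: by -2.4 kcal/mol. Over 610 counted reactions of the class: a median of -1.9 kcal/mol, -2.9 kcal/mol to -1.1 kcal/mol for four in five; here it lies inside that range. Taking 1.9 kcal/mol off the electronic barrier of each of these reactions gave the one in free energy to within 1.0 kcal/mol in at least four cases in five: the margin to keep. Here: 26.0 kcal/mol less 1.9 kcal/mol leaves 24.1 kcal/mol, against 23.6 kcal/mol computed: 0.5 kcal/mol apart, inside the margin.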